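Bonds to make and break, read off `C[N+:7](C)([O-:2])[CH2:4]/[CH:1]=[CH:6]/c1ccccc1>>C[N:7](C)[O:2][C@H:6](c1ccccc1)[CH:1]=[CH2:4]`: C6-O2 forms and C4-N7 breaks.

The step drawn here, read from left to right, is a [2,3]-Meisenheimer rearrangement of an allylic amine oxide.

Note for later: the reactant is neutral overall, with a formal plus on N7 and a formal minus on O2. O2 is a terminal oxygen there, bonded to N7 alone. N7 carries two methyl groups and a three-carbon chain, attached through the methylene carbon C4. The chain runs C4, then C1, then C6. C6-C1 is its double bond, drawn trans, and C6 bears the phenyl group.

The product is one molecule as well, an isomer of the reactant: a hydroxylamine ether with no formal charges. N7 is a neutral nitrogen, and O2 is now a bridging oxygen between N7 and C6. C6 has become a saturated carbon bearing one hydrogen, the phenyl group and O2. That makes it a stereocentre, drawn as a single configuration, and the reactant has no stereocentre. At the other end of the chain, C4 has become the terminal methylene of a vinyl group, with no bond to any heteroatom. C1-C4 rises to a double bond and C6-C1 drops to a single bond.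

For both reaction energies the reactant side's energy is taken off the product side's: a difference between the reactant and the product, each at its lowest located minimum; the geometries, the harmonic frequencies and the energies all come from one level, B3LYP-D3(BJ)/def2-SVP in the gas phase; the class is one in which one molecule becomes another.

The electronic reaction energy of this step, -12.2 kcal/mol, becomes -13.2 kcal/mol with zero-point energy: the correction amounts to -1.0 kcal/mol.

Every vibration keeps some energy even at absolute zero, its zero-point energy, and the correction is the change of that energy; no molecule is gained or lost here, so the correction reflects stiffer or softer vibrations, not more or fewer of them.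

Over 17,607 computed steps of every class in which one molecule becomes another (up to 26 non-hydrogen atoms), the corrections centre on a median of 0.0 kcal/mol, with four in five between -0.9 kcal/mol and +1.9 kcal/mol; so the rule by the count of molecules reads, for a step of no known class: its electronic reaction energy unchanged, with 1.9 kcal/mol as the margin.

Counting this class alone, 91 steps give a median correction of -0.6 kcal/mol, four in five between -1.0 kcal/mol and -0.1 kcal/mol; this step's own correction lies at the lower end of that range.

The reaction energy with zero-point energy of a further step of this class is estimated as its electronic reaction energy less 0.6 kcal/mol, the margin being 0.5 kcal/mol, and at least four in five of the counted corrections lie that near the median; the margins told here describe the correction's spread, not the reaction energy's accuracy; the class's margin, 0.5 kcal/mol, is more than half of its median correction's 0.6 kcal/mol: the class's rule tells the sign of the correction rather than its size.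

Worked on this step, the rule by the count of molecules keeps -12.2 kcal/mol; the calculation has -13.2 kcal/mol; the two lie 1.0 kcal/mol apart, inside the count's margin of 1.9 kcal/mol.

The class's rule on this step: -12.2 kcal/mol less 0.6 kcal/mol gives -12.8 kcal/mol, which lies 0.4 kcal/mol from the computed -13.2 kcal/mol, inside the class's margin of 0.5 kcal/mol; on this step the class's rule is the closer of the two.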